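`C[Si](C)(C)CC[S:6][O:5][CH2:1][C:3]#[CH:2]`

C2-S6 and C1-O5 are the two bonds to look for in `C[Si](C)(C)CC[S:6][O:5][CH2:1][C:3]#[CH:2]>>C[Si](C)(C)CC[S@:6]([CH:2]=[C:3]=[CH2:1])=[O:5]`. The step drawn here, read from left to right, is a [2,3]-sigmatropic rearrangement of a propargylic sulfenate to an allenyl sulfoxide. On the left stands the propargylic sulfenate: S6 is singly bonded to O5 and carries an ethyl chain that ends in a trimethylsilyl group. O5 is tied to C1, a methylene carbon with two hydrogens, and C1 is joined by a single bond to C3. C3 and C2 share a triple bond, and C2 is the alkyne end, with one hydrogen on it. On the right stands the allenyl sulfoxide. Here S6 is bonded to C2, to O5 and to the silyl-bearing ethyl chain, and it is drawn with a defined configuration. C2-S6 forms, and it is the new bond on the product side. C1-O5 breaks, which leaves C1 with no bond to oxygen. O5-S6 rises to a double bond, and C3-C1 rises to a double bond. C2-C3 is drawn triple on the left and double on the right. The carbons C2, C3 and C1 make up the allene: C3 stands in the middle, C1 is a methylene end, and C2 bears one hydrogen and S6. Each reaction energy is taken between the reactant and the product, each at its lowest located minimum; both levels are run on one set of geometries, from B3LYP-D3(BJ)/def2-SVP; all energies are electronic energies in the gas phase. For this step the calculation gives a reaction energy of 2.4 kcal/mol at B3LYP-D3(BJ)/def2-SVP and of -9.3 kcal/mol at B3LYP-D3(BJ)/def2-TZVP: the reaction energy shifts by -11.7 kcal/mol; the two levels give the reaction energy opposite signs. Within the class, over 89 counted steps, the median shift is -11.8 kcal/mol and eight of ten fall between -12.8 kcal/mol and -11.3 kcal/mol; this step, one of those counted, lies inside that span. Given a further step of the class, the estimate of the reaction energy at B3LYP-D3(BJ)/def2-TZVP is the value at B3LYP-D3(BJ)/def2-SVP less 11.8 kcal/mol, allowing 1.0 kcal/mol, as far as that span reaches from the median; what the margin covers is the shift's spread among the counted steps, not the error of either level. For this step the rule yields 2.4 kcal/mol less 11.8 kcal/mol, that is -9.4 kcal/mol; the value computed at B3LYP-D3(BJ)/def2-TZVP is -9.3 kcal/mol; 0.1 kcal/mol apart, inside the margin.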